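The reactant `[CH2:6]=[CH:3][C@H:7]([O:8][C:5]#[N:9])c1ccc(OC)cc1` places several groups on one carbon. C7 carries a hydrogen, a para-methoxyphenyl ring, the vinyl group made of C3 and C6, and the oxygen O8 of a cyanate group. In that cyanate, O8 is joined to C5, and C5 is triply bonded to the terminal nitrogen N9. The product `COc1ccc(/[CH:7]=[CH:3]/[CH2:6][N:9]=[C:5]=[O:8])cc1` has the nitrogen on the other end of the allyl unit. As drawn, N9-C6 forms and O8-C7 breaks. C7-C3 rises to a double bond, which then stands next to the aryl ring, while C3-C6 drops to a single bond. Within the heteroatom group, C5-O8 rises to a double bond and N9-C5 drops to a double bond, so that the cyanate becomes an isocyanate. The reacting atoms form a ring of six atoms at the transition state.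

What would one expect from these structures alone? The forecaster pictured a cyclic shift of electrons through the six atoms in a single event, and it reasoned that there would be one transition state with no intermediate. The forecaster argued that the methoxy-bearing ring on C7 should stabilise positive charge arising there as the carbon-oxygen bond stretches, so the breaking of O8-C7 was expected to run ahead of the closing of N9-C6. The forecaster judged the isocyanate to be much more stable than the cyanate, and it thought that the new double bond next to the ring would add to the energy released. From so exothermic a step the forecaster inferred that the transition state should come early. The forecaster assumed the barrier would be kept down by the high energy of the cyanate and by the aryl group on the breaking carbon, and it committed to a definite value.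

Two conventions are needed for the walk along the path: what follows is electronic energy at B3LYP-D3(BJ)/def2-SVP in the gas phase wherever nothing else is named, with each barrier counted from the minimum at the reactant end of the path, and charges are IAO charges and bond orders are Wiberg bond orders in the IAO basis.

The place to look near the top of the climb is the pair of contacts at the two ends of the allyl unit: at 25% of the stretch of the path in which the bonds change the electronic energy at B3LYP-D3(BJ)/def2-SVP in the gas phase is 7.6 kcal/mol above the minimum at the reactant end of the path, with N9-C6 at 2.80 Å (bond order 0.07), O8-C7 at 1.96 Å (0.39). On the location of the saddle point, the transition state lies at 28% of the stretch of the path in which the bonds change. The blind forecast that the transition state would be early holds: judged by how far the bond changes have come, the transition state is early.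

The next question is how the two bonds are ordered. O8-C7 reaches half of its change at 23% of the stretch of the path in which the bonds change, whereas N9-C6 reaches half of its change at 71% of that stretch. Turning to the sequence: the blind forecast that O8-C7 would change before N9-C6 along the path holds: along the path N9-C6 lags behind O8-C7.

What remains to inspect is the product end, where the nitrogen has settled on C6 and the oxygen has left C7: at 98% of the stretch of the path in which the bonds change the electronic energy at B3LYP-D3(BJ)/def2-SVP in the gas phase is 19.7 kcal/mol below the minimum at the reactant end of the path, with N9-C6 at 1.53 Å (bond order 0.88), O8-C7 at 2.71 Å (0.01). As for the profile as a whole, the blind forecast that the path would run in one stage holds: the path has a single stage.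

How high is the climb? The path has a 7.7 kcal/mol barrier in electronic energy above the minimum at the reactant end of the path at B3LYP-D3(BJ)/def2-SVP in the gas phase. A single-point evaluation on the same geometries yields a 13.4 kcal/mol barrier in electronic energy above the minimum at the reactant end of the path at ωB97M-V/def2-TZVP//B3LYP-D3(BJ)/def2-SVP in the gas phase. For the height itself, the blind forecast of 19.0 kcal/mol for the barrier in electronic energy above the minimum at the reactant end of the path at B3LYP-D3(BJ)/def2-SVP in the gas phase came out 11.3 kcal/mol too high.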